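`C[CH2:1][OH:7].FC(F)[C:8](c1ccco1)=[O:5]>>C[CH:1]=[O:7].FC(F)[C@H:8](c1ccco1)[OH:5]`

`C[CH2:1][OH:7].FC(F)[C:8](C1OCCO1)=[O:5]>>C[CH:1]=[O:7].FC(F)[C@@H:8](C1OCCO1)[OH:5]`

The two reactions shown share their class: either one, taken from left to right as drawn, is an uncatalysed transfer of two hydrogens from an alcohol to a carbonyl group.

The 2-furyl member and the 1,3-dioxolan-2-yl member both have ethanol on the left and acetaldehyde on the right, and in both the other partner has a difluoromethyl group on C8. That partner is a ketone on the left-hand side, with C8 double-bonded to O5, and a secondary alcohol on the right-hand side. The bond changes are the same in both reactions. The right-hand side has two bonds that the left-hand side lacks, H1-C8 and H7-O5. Two bonds of ethanol are gone, H1-C1 and O7-H7. C1-O7 rises to a double bond, and C8-O5 drops to a single bond. The one group that changes is the second substituent on C8, named in each member's name. The 2-furyl group is an unsaturated five-membered ring with one oxygen. The 1,3-dioxolan-2-yl group is a saturated five-membered ring with two oxygens. On both sides of each reaction, the group is bonded directly to C8, an atom whose bonds change, through a ring carbon with ring oxygen as a neighbour. The remaining ring atoms lie further off.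

Which member has the lower, that is the more negative, reaction energy is said only for differences above 1.0 kcal/mol; the four reaction energies are electronic energies, computed at B3LYP-D3(BJ)/def2-SVP; a reaction energy is, for both members, the difference between the separate, relaxed molecules of the two sides, left-hand side subtracted from right-hand side; reactants and products keep their gas-phase structures, and the solvent model is applied to these in a single-point calculation.

For the reaction energy in the gas phase the calculation returns -0.3 kcal/mol for the 2-furyl member and -10.5 kcal/mol for the 1,3-dioxolan-2-yl member; the 1,3-dioxolan-2-yl member's reaction energy is the lower of the two, by 10.2 kcal/mol.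

In a conductor-like polarizable continuum model of toluene, -0.4 kcal/mol is computed as the reaction energy of the 2-furyl member, -10.0 kcal/mol as that of the 1,3-dioxolan-2-yl member: the 1,3-dioxolan-2-yl member is lower in reaction energy by 9.6 kcal/mol.

Subtracting the 2-furyl member's reaction energy from the 1,3-dioxolan-2-yl member's gives the energy of a formal exchange: the 1,3-dioxolan-2-yl member's reaction forwards, the 2-furyl member's backwards.

From the gas phase to the conductor-like model of toluene, -0.1 kcal/mol is the shift of the 2-furyl member's reaction energy and +0.5 kcal/mol that of the 1,3-dioxolan-2-yl member's: the difference goes from -10.2 kcal/mol to -9.6 kcal/mol, a change of 0.6 kcal/mol.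

In this class, where 242 pairs of 215 reactions are counted, by size, reaction energies shift by 0.5 kcal/mol in the median and differences change by 0.3 kcal/mol; eight in ten differences change by no more than 0.6 kcal/mol; of 153 pairs with a lower member in the gas phase, that member is still the lower in the conductor-like model of toluene in 146, the other one in none, and the call is too close in 7; that count includes this pair.

For a pair of the class that was not counted, take the difference in the conductor-like model of toluene to be its value in the gas phase: within 0.6 kcal/mol of that value eight times out of ten; in 146 of the 153 ranked pairs the lower member stays the same; the 0.3 kcal/mol of a difference compares with 0.5 kcal/mol for a reaction energy on its own: larger, though not double; whether the continuum model is right in itself, these counts do not say.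

This pair: a change of 0.6 kcal/mol in the difference, within the 0.6 kcal/mol that covers eight pairs in ten; the 1,3-dioxolan-2-yl member stays the lower member, in the gas phase and in the conductor-like model of toluene.

How often such an estimate holds was counted on some computed cases of the class; for further cases it may hold less often.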